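I start with the drawing: `FC(F)[C:3]#[N+:2][S-:7].CCO[CH:1]=[C:9](C)C>>CCO[C@@H:1]1[S:7][N:2]=[C:3](C(F)F)[C:9]1(C)C`. I go atom by atom. C3 carries the difluoromethyl group and is triply bonded to N2. N2 carries a formal plus charge. S7 sits on N2 and carries a formal minus charge. In the alkene, C1 carries the ethoxy group and one hydrogen. C9 carries two methyl groups and no hydrogen. C1 and C9 share the double bond.

As drawn, from left to right, this step is a 1,3-dipolar cycloaddition of a nitrile sulfide to an alkene.

Now I list the changes. C3-C9 is a new bond. S7-C1 is a new bond. C3-N2 is drawn triple on the left and double on the right. C9-C1 drops to a single bond. The ethoxy group stays on C1. The difluoromethyl group stays on C3. The two methyl groups stay on C9, so C9 ends up with four carbon neighbours. The product holds a five-membered ring. Going round it, I read C1, S7, N2, C3, C9, and back to C1.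

That settles the drawing. Three things stay open: the place of the transition state, the height of the climb, and the order of the bond changes. I fix my terms. Unless something else is named, an energy here is an electronic energy at B3LYP-D3(BJ)/def2-SVP in the gas phase, and a barrier is counted from the complex of the two partners. By bond order is meant the Wiberg bond order in the IAO basis.

I walk the path from the reactant end towards the product end. Where does the transition state lie? The transition state lies at 21% of the stretch of the path in which the bonds change. Judged by how far the bond changes have come, the transition state is early.

I look at C3-C9 and S7-C1. 21% into the stretch of the path in which the bonds change, the electronic energy at B3LYP-D3(BJ)/def2-SVP in the gas phase stands at 7.0 kcal/mol above the complex of the two partners; C3-C9 is 2.24 Å long (bond order 0.28), S7-C1 is 3.15 Å long (0.15).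

How high is the climb? I take from the calculation a 7.0 kcal/mol barrier in electronic energy above the complex of the two partners at B3LYP-D3(BJ)/def2-SVP in the gas phase. Beside it stands an 11.9 kcal/mol barrier in electronic energy above the complex of the two partners at ωB97M-V/def2-TZVP//B3LYP-D3(BJ)/def2-SVP in the gas phase.

Do the two new bonds change together or one after the other? Along the path S7-C1 lags behind C3-C9. And in how many stages do the bonds change? Along the path the bonds change in one stage.

At which place on the path does each new bond reach the middle of its change? C3-C9 is half changed at 31% of the stretch of the path in which the bonds change. S7-C1 is half changed at 53% of that stretch.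

I look at C3-C9 and S7-C1 once more. 99% into the stretch of the path in which the bonds change, the electronic energy at B3LYP-D3(BJ)/def2-SVP in the gas phase stands at 36.3 kcal/mol below the complex of the two partners; C3-C9 is 1.54 Å long (bond order 0.95), S7-C1 is 2.08 Å long (0.83). At 99% of that stretch the path is not yet at its end: the energy there lies 5.9 kcal/mol above the minimum at the product end of the path. The calculation gives a reaction energy of -42.2 kcal/mol in electronic energy between the minima at the two ends of the path at B3LYP-D3(BJ)/def2-SVP in the gas phase. For steps of this kind the more reliable ωB97M-V/def2-TZVP puts the reaction energy about 10 kcal/mol lower than B3LYP-D3(BJ)/def2-SVP does, which would make it about -52 kcal/mol for this step.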